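`N[C:3]1=[CH:8][CH2:9][C:6]1=O`

An amino group sits on C3 and a carbonyl oxygen on C6, and these two carbons are bonded to each other in the reactant, a cyclobutenone. The step as drawn is `N[C:3]1=[CH:8][CH2:9][C:6]1=O>>N[C:3](=[C:6]=O)[CH:8]=[CH2:9]`. What is called its class here: steps of two public data sets, computed anew, whose bonds form, break and change in order between the same elements and in the same pattern as this one's.

The four-membered ring of the reactant is made of C3, C8, C9 and C6. C3 carries the nitrogen of the amino group and is joined to C8 by the ring's double bond. C8 carries one hydrogen. C9 is a methylene carbon with two hydrogens, bonded to C8 on one side and to the carbonyl carbon C6 on the other. C6 carries no hydrogen: its three partners are the oxygen, C3 and C9. The amino group, the carbonyl oxygen and the hydrogens stay on the carbons that bear them in the reactant, and none of those bonds changes in this step.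

The ring opens at one place. C9-C6 breaks: this is the single bond between the methylene carbon and the carbonyl carbon. C3-C8 drops to a single bond. C9-C8 rises to a double bond, and C6-C3 rises to a double bond. One bond breaks, and no new bond joins two atoms that were unbonded in the reactant.

What is new in the product, `[CH2:9]=[CH:8][C:3](N)=[C:6]=O`, is the open chain: a ketene unit in which C6 bears double bonds to both C3 and the oxygen, and a vinyl group on C3, made of C8 and C9, with C9 as its methylene end.

Barriers from the minimum at the reactant end of the path, in electronic energy, in the gas phase, on geometries optimised at B3LYP-D3(BJ)/def2-SVP. At B3LYP/def2-SVP this step's barrier is 30.9 kcal/mol, at B3LYP-D3(BJ)/def2-SVP 30.4 kcal/mol: a move by -0.5 kcal/mol. Of its class 40 steps are computed alike: for them that move has a median of -0.4 kcal/mol, and eight of ten lie between -0.7 kcal/mol and -0.1 kcal/mol: this step lies inside that span. The barrier at B3LYP/def2-SVP with the class's median added came within 0.3 kcal/mol of the barrier at B3LYP-D3(BJ)/def2-SVP in eight of ten or more of these steps: allow for as much on a next step of the class. On this step itself 30.9 kcal/mol with the median added gives 30.5 kcal/mol, 0.1 kcal/mol from the 30.4 kcal/mol at B3LYP-D3(BJ)/def2-SVP: within that allowance; with nothing added the two barriers lie 0.5 kcal/mol apart; this step is one of the 40 steps counted.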